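The forecaster in this case could see the structures, the bonds that change, the level and the medium, and it saw no number from the calculation. The step as drawn is `CC[C@@:7]12O[C@@H:1]([CH:4]=[CH:9]1)[C:5](C(F)(F)F)=[C:6]2C(F)(F)F>>CC[c:7]1o[cH:1][cH:4][cH:9]1.FC(F)(F)[C:5]#[C:6]C(F)(F)F`. As drawn, from left to right, this step is a retro-Diels-Alder loss of an alkyne from a 7-oxanorbornadiene to a furan.

The drawing itself shows a good deal. The reactant is a bicycle in which one oxygen bridges C1 and C7. C7 carries the ethyl group and C1 a hydrogen. C1 is bonded to C4 and C5, and C7 is bonded to C9 and C6. C4 and C9 are joined by a double bond, as are C5 and C6, and each of C5 and C6 bears a trifluoromethyl group. The two bonds that break are C1-C5 and C7-C6, both single bonds as drawn. What remains is a furan with the ethyl group at C7, and C5 and C6 leave as an alkyne with a trifluoromethyl group at each end. What the drawing leaves open is how high the barrier stands, how long the two breaking bonds are at the saddle point, and where the transition state lies between the two ends of the path.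

The forecaster reasoned that the regained furan ring would supply part of the driving force already at the transition state. It mistakenly reasoned that the two trifluoromethyl groups would make the alkyne a poor partner for the furan, when in fact they make it a very reactive dienophile, and from that premise it inferred that the bicycle should be only modestly bound. The bridging oxygen should weaken the neighbouring carbon-carbon bonds by stabilising positive character at C1 and C7. The forecaster argued that the release of two fragments would lower the free-energy barrier through entropy. The forecaster concluded that this step should be comparatively easy. For the geometry, the forecaster reasoned that the substituted C7 would better support a partial cation; C7-C6 should stretch further, and C1-C5 should stay a little shorter. The forecaster pictured a transition state that would be central, with a geometry like neither end of the path.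

The energies come first. The level is ωB97M-V/def2-TZVP//B3LYP-D3(BJ)/def2-SVP in the gas phase and the energies are given in free energy (harmonic, 1 M), unless something else is named; a barrier is counted from the reactant at its lowest located minimum. For the climb out of the bicycle, the calculation arrives at a barrier of 34.4 kcal/mol in free energy (harmonic, 1 M) above the reactant at its lowest located minimum at ωB97M-V/def2-TZVP//B3LYP-D3(BJ)/def2-SVP in the gas phase. The blind forecast of 32.0 kcal/mol for the barrier in free energy (harmonic, 1 M) above the reactant at its lowest located minimum at ωB97M-V/def2-TZVP//B3LYP-D3(BJ)/def2-SVP in the gas phase lies 2.4 kcal/mol under the calculated value. The balance of the whole step comes out as an 11.3 kcal/mol reaction energy in free energy (harmonic, 1 M) between the separate, relaxed molecules of the two sides at ωB97M-V/def2-TZVP//B3LYP-D3(BJ)/def2-SVP in the gas phase.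

Geometry is the next matter. The path runs in one stage. The optimised reactant has a C7-C6 distance of 1.57 Å at the reactant end of the path and a C1-C5 distance of 1.56 Å. The saddle point then shows a C7-C6 distance of 2.27 Å at the transition state. The forecast of 2.27 Å for C7-C6 is exactly the calculated value and counts as a hit. The other breaking bond appears with a C1-C5 distance of 2.11 Å. As for this second distance, the forecast of 2.15 Å for C1-C5 is 0.04 Å longer than the calculated value and counts as a hit.

Distances alone leave open how far the electrons have moved between the two ends. By bond order is meant the Wiberg bond order in the IAO basis, by charge the IAO charge, at B3LYP-D3(BJ)/def2-SVP. The two breaking bonds stand at a bond order of 0.31 for C7-C6 at the transition state and a bond order of 0.39 for C1-C5. Within the ring that becomes the furan, the calculation has a bond order of 1.30 for C7-C9, a bond order of 1.30 for C4-C1 and a bond order of 1.54 for C9-C4. The unit that leaves as the alkyne carries a bond order of 2.35 for C5-C6. Set against the two ends of the path, C7-C6 stands at 67% of its change in bond order, and C1-C5 stands at 60% of its change in bond order. On average the two breaking bonds stand at 63% of their change in bond order, with a synchronicity of 0.94 at the transition state. The blind forecast that the transition state would be central does not hold: the transition state is late.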